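Notes to self: the trimethylsilyl shift on the chlorinated ring. The starting structure is `C[Si](C)(C)[C@@H]1C=CC=C1Cl`, a ring of five carbons with two double bonds. With labels it is `C[Si:7](C)(C)[C@@H:2]1[CH:5]=[CH:4][CH:6]=[C:8]1Cl`. C2 carries the trimethylsilyl group and one hydrogen. Its two ring neighbours are C5, which bears a hydrogen, and C8, which bears the chlorine. The silicon can therefore walk to either neighbour, and that is the fork.

Path 1 is `C[Si:7](C)(C)[C@@H:2]1[CH:5]=[CH:4][CH:6]=[C:8]1Cl>>C[Si:7](C)(C)[C@H:5]1[CH:2]=[C:8](Cl)[CH:6]=[CH:4]1`. Here Si7-C5 forms, Si7-C2 breaks, C2-C8 rises to a double bond, C4-C6 rises to a double bond, C5-C4 drops to a single bond and C6-C8 drops to a single bond. The chlorine stays on C8, now a double-bond partner of C2.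

Path 2 is `C[Si:7](C)(C)[C@@H:2]1[CH:5]=[CH:4][CH:6]=[C:8]1Cl>>C[Si:7](C)(C)[C@:8]1(Cl)[CH:2]=[CH:5][CH:4]=[CH:6]1`. Here Si7-C8 forms, Si7-C2 breaks, C2-C5 rises to a double bond, C6-C4 rises to a double bond, C8-C6 drops to a single bond and C4-C5 drops to a single bond. C8 ends up holding silicon and chlorine on one ring carbon.

The forecaster expected that the chlorine would be the deciding difference. The forecaster reasoned that a silyl group arriving at C8 would press its methyl groups against the chlorine. It judged the product of path 2 unfavourable for holding silyl and chlorine on one tetrahedral carbon. The forecaster argued that the chlorine would withdraw charge from C8 and make that carbon less nucleophilic. Path 1 should meet neither trouble at C5. Its product should keep the chlorine on a trigonal carbon. The forecaster expected that path 1 would have the lower barrier, and it guessed how wide the gap would be.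

Barriers are counted from the reactant at its lowest located minimum; unless something else is named they are given in electronic energy, in the gas phase, at ωB97M-V/def2-TZVP//B3LYP-D3(BJ)/def2-SVP. Now the two barriers: the blind forecast that path 1 would have the lower barrier holds: the barrier in electronic energy above the reactant at its lowest located minimum at ωB97M-V/def2-TZVP//B3LYP-D3(BJ)/def2-SVP in the gas phase on path 2, 17.8 kcal/mol, is higher than that on path 1, 13.9 kcal/mol. The blind forecast of 3.0 kcal/mol for the gap by which path 1 would lie below the other, both barriers taken in electronic energy above the reactant at its lowest located minimum at ωB97M-V/def2-TZVP//B3LYP-D3(BJ)/def2-SVP in the gas phase, came out 0.9 kcal/mol too small, which counts as a hit. In the calculation, the barrier in electronic energy above the reactant at its lowest located minimum at ωB97M-V/def2-TZVP//B3LYP-D3(BJ)/def2-SVP in the gas phase of path 1 lies 3.9 kcal/mol below that of path 2, and path 1 is favoured over path 2, of the paths computed.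

What do the two saddle points look like? The bond orders are of Wiberg's kind, in the IAO basis and the charges are IAO charges, at B3LYP-D3(BJ)/def2-SVP. The transition state is central in both paths. Next come the two bonds to silicon at each saddle point. Si7-C5 at the transition state of path 1, 2.21 Å, and Si7-C2, 2.20 Å, are about the same, and Si7-C2 and Si7-C5 are about equally far along at the transition state of path 1. Si7-C8 at the transition state of path 2, 2.27 Å, is longer than Si7-C2, 2.22 Å. Some features are shared: the two paths are about the same in the Si7-C2 distance, the charge on Si7 and the charge on C2, all at the transition state. For the atom that takes up the silicon, the calculation has C5 with a charge of -0.24 e at the transition state of path 1 and C8 with a charge of -0.10 e at the transition state of path 2.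

Now the two products, each set against the reactant: the reaction energy in electronic energy between the separate, relaxed molecules of the two sides at ωB97M-V/def2-TZVP//B3LYP-D3(BJ)/def2-SVP in the gas phase on path 1, 0.2 kcal/mol, is lower than that on path 2, 3.7 kcal/mol. For the barriers taken straight from the method that gave the geometries, the barrier in electronic energy above the reactant at its lowest located minimum at B3LYP-D3(BJ)/def2-SVP in the gas phase on path 1, 15.9 kcal/mol, is lower than that on path 2, 19.0 kcal/mol.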